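`CC(C)C[C:7]1=[CH:3][C:5](C)(C)[S:2][CH:1]=[CH:8]1`

Two methyl groups and no hydrogen sit on C5, the ring carbon bonded to S2, and an isobutyl group sits on C7, the ring carbon two bonds from C5 by way of C3, in the reaction `CC(C)C[C:7]1=[CH:3][C:5](C)(C)[S:2][CH:1]=[CH:8]1>>CC(C)C/[C:7]([CH:3]=[C:5](C)C)=[CH:8]/[CH:1]=[S:2]`. As drawn, from left to right, this step is a six-electron ring opening of a 2H-thiopyran, in which the bond from sulfur to the saturated ring carbon breaks, to an open-chain thiocarbonyl compound with a cis middle double bond. The reactant, `CC(C)C[C:7]1=[CH:3][C:5](C)(C)[S:2][CH:1]=[CH:8]1`, is a six-membered ring of five carbons and one sulfur. S2 is bonded to C5 and C1, and one hydrogen each stands on C1, C3 and C8. Its two double bonds are C3-C7 and C8-C1. The product, `C[C:5](C)=[CH:3]/[C:7](=[CH:8]\[CH:1]=[S:2])CC(C)C`, is an open chain. At one end stands S2, bonded to C1 alone; at the other stands C5, bonded in the chain to C3 alone. S2-C5 is gone on the product side, and no new bond joins atoms that are apart in the reactant. S2-C1 rises to a double bond, C5-C3 rises to a double bond, and C7-C8 rises to a double bond. C3-C7 drops to a single bond, and C8-C1 drops to a single bond. Each reaction energy is taken between the reactant and the product, each at its lowest located minimum; the two levels differ in how the energy is computed, not in the structures: the geometries are those of B3LYP-D3(BJ)/def2-SVP; electronic energies in the gas phase are used throughout. The reaction energy of this step is 17.1 kcal/mol at M06-2X/def2-TZVP, 18.6 kcal/mol at ωB97M-V/def2-TZVP; that is a shift of +1.5 kcal/mol. Over 290 counted steps of this class, shifts run from +0.8 kcal/mol to +1.7 kcal/mol in eight cases of ten, with a median of +1.4 kcal/mol; this step is among those counted and lies inside that span. Given a further step of the class, the reaction energy at ωB97M-V/def2-TZVP is estimated as the one at M06-2X/def2-TZVP plus 1.4 kcal/mol, allowing 0.6 kcal/mol, as far as that span reaches from the median; what the margin covers is the shift's spread among the counted steps, not the error of either level. Worked on this step, 17.1 kcal/mol plus 1.4 kcal/mol makes 18.5 kcal/mol, against 18.6 kcal/mol at ωB97M-V/def2-TZVP; the difference, 0.1 kcal/mol, is inside the margin.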